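`C=C/[CH:2]=[N+:9](/C)[O-:4].CC(=O)[C:8](C)=[CH2:6]`

Let us write up what has to happen: C2-C8 and O4-C6 are the two bonds to be made in `C=C/[CH:2]=[N+:9](/C)[O-:4].CC(=O)[C:8](C)=[CH2:6]>>C=C[C@H:2]1[N:9](C)[O:4][CH2:6][C@:8]1(C)C(C)=O`. The step drawn here, read from left to right, is a 1,3-dipolar cycloaddition of a nitrone to an alkene.

Look at the left side of the board. C2 carries the vinyl group and is double-bonded to N9. N9 bears a methyl group and a formal positive charge, and it is joined to O4, which bears a formal negative charge. In the other molecule, C8 carries a methyl group and an acetyl group and is double-bonded to the methylene end C6. On the right, C2-N9 drops to a single bond and C8-C6 drops to a single bond. C2, N9, O4, C6 and C8 now make up a drawn ring of five atoms, with the vinyl group still on C2.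

We locate the saddle point and the minima on both sides at B3LYP-D3(BJ)/def2-SVP in the gas phase. At the saddle point the reacting atoms form a ring of five atoms. This transition state is endo, with acetyl as the reference group, and s-cis. Every other level on our board is a single point on those geometries. So what does each change of level do to the barrier? And how high is the barrier at each level?

One convention for the board: unless the sentence names something else, read every energy as electronic energy at B3LYP-D3(BJ)/def2-SVP in the gas phase and every barrier as measured from the separated molecules.

We begin with the dispersion term. At B3LYP-D3(BJ)/def2-SVP, in electronic energy, the D3(BJ) dispersion term lowers the barrier, counted from the separated molecules, by 10.5 kcal/mol. Then we turn to the remaining level on the board. With B3LYP-D3(BJ)/def2-SVP as the reference, M06-2X/def2-TZVP//B3LYP-D3(BJ)/def2-SVP gives a barrier, counted from the separated molecules, that is 5.1 kcal/mol higher, in electronic energy in the gas phase.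

Now for the barriers themselves. In the calculation, the barrier in electronic energy above the separated molecules in the gas phase, always with the saddle point and the minima on both sides as optimised at B3LYP-D3(BJ)/def2-SVP, comes to 5.9 kcal/mol at B3LYP-D3(BJ)/def2-SVP, 16.4 kcal/mol at B3LYP/def2-SVP and 11.0 kcal/mol at M06-2X/def2-TZVP.

What about the two ends of the step, the separate molecules on the left and the ring on the right? The calculation has a -17.6 kcal/mol reaction energy at B3LYP-D3(BJ)/def2-SVP in the gas phase, in electronic energy, between the separate, relaxed molecules of the two sides. Beside it stands a -8.0 kcal/mol reaction energy at B3LYP/def2-SVP//B3LYP-D3(BJ)/def2-SVP in the gas phase, in electronic energy, between the separate, relaxed molecules of the two sides. Then comes a -21.9 kcal/mol reaction energy at M06-2X/def2-TZVP//B3LYP-D3(BJ)/def2-SVP in the gas phase, in electronic energy, between the separate, relaxed molecules of the two sides.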